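`C=C[C@H:8]([O:7][CH:6]=[CH2:1])[CH:3]=[CH2:9]`

The bonds of this step change within a ring of six atoms at the saddle point, made up of C1, C6, O7, C8, C3 and C9, and that ring has the chair shape. The starting material is `C=C[C@H:8]([O:7][CH:6]=[CH2:1])[CH:3]=[CH2:9]`. In it O7 links the vinyl group C6-C1 to C8, and C8 carries two vinyl groups, of which one, C3-C9, takes part. The drawn structures tell what has to happen. C1-C9 forms between the two methylene ends, and O7-C8 breaks. C6-O7 rises to a double bond and so does C8-C3. C1-C6 drops to a single bond and so does C3-C9. The product is `C=C/[CH:8]=[CH:3]\[CH2:9][CH2:1][CH:6]=[O:7]`, an aldehyde whose new double bond at C8-C3 stands next to the vinyl group that stayed out of the ring of reacting atoms.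

The saddle point and the minima on both sides were optimised at B3LYP-D3(BJ)/def2-SVP in the gas phase; every other level enters as a single point on those geometries. How high is the barrier at the level of the geometries? What do the other two levels give for it, and what for the reaction energy? By how much does the barrier move from one level to the next?

As to conventions, energies are given in electronic energy at B3LYP-D3(BJ)/def2-SVP in the gas phase, unless something else is named, and a barrier is counted from the reactant at its lowest located minimum. For the climb from the reactant to the chair, the calculation gives a 24.5 kcal/mol barrier in electronic energy above the reactant at its lowest located minimum at B3LYP-D3(BJ)/def2-SVP in the gas phase. With the dispersion term left out, the calculation gives a 26.6 kcal/mol barrier in electronic energy above the reactant at its lowest located minimum at B3LYP/def2-SVP//B3LYP-D3(BJ)/def2-SVP in the gas phase. With the other basis set, the result is a 22.6 kcal/mol barrier in electronic energy above the reactant at its lowest located minimum at B3LYP-D3(BJ)/def2-TZVP//B3LYP-D3(BJ)/def2-SVP in the gas phase.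

The reaction energies come next, in the same order of levels. The calculation gives a reaction energy of -22.9 kcal/mol in electronic energy between the separate, relaxed molecules of the two sides at B3LYP-D3(BJ)/def2-SVP in the gas phase. The second level yields a reaction energy of -23.9 kcal/mol in electronic energy between the separate, relaxed molecules of the two sides at B3LYP/def2-SVP//B3LYP-D3(BJ)/def2-SVP in the gas phase. The third yields a reaction energy of -22.5 kcal/mol in electronic energy between the separate, relaxed molecules of the two sides at B3LYP-D3(BJ)/def2-TZVP//B3LYP-D3(BJ)/def2-SVP in the gas phase.

There remain the shifts of the barrier against the level of the geometries. According to the calculation, going from B3LYP-D3(BJ)/def2-SVP to B3LYP/def2-SVP//B3LYP-D3(BJ)/def2-SVP, in electronic energy in the gas phase, raises the barrier, counted from the reactant at its lowest located minimum, by 2.1 kcal/mol. According to the same set of calculations, going from B3LYP-D3(BJ)/def2-SVP to B3LYP-D3(BJ)/def2-TZVP//B3LYP-D3(BJ)/def2-SVP, in electronic energy in the gas phase, lowers the barrier, counted from the reactant at its lowest located minimum, by 1.9 kcal/mol.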